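In `CC(C)(c1cccc(F)c1)[C:8]#[CH:3].Cl[B:6](Cl)[Cl:7]>>CC(C)(c1cccc(F)c1)/[C:8](=[CH:3]/[B:6](Cl)Cl)[Cl:7]`, the bonds to make are C3-B6 and C8-Cl7, and the bond to break is B6-Cl7. As drawn, from left to right, this step is a haloboration of an alkyne, boron and the halogen adding to one side over four centres. The left side holds two molecules. The alkyne `[CH:3]#[C:8]C(C)(C)c1cccc(F)c1` is a terminal one: C3 carries one hydrogen, and C8 carries a carbon with two methyl groups and a benzene ring. That ring has one fluorine, meta to the carbon bearing the methyl groups. The second molecule, `Cl[B:6](Cl)[Cl:7]`, is boron trichloride, with B6 carrying three chlorines, one of them Cl7. The right side holds one molecule, `CC(C)(/[C:8]([Cl:7])=[CH:3]/[B:6](Cl)Cl)c1cccc(F)c1`, an alkene with boron on one carbon and chlorine on the other. C3-B6 is a new bond, and the end carbon C3 has its hydrogen and B6 as its partners beyond C8. C8-Cl7 is a new bond too, as Cl7 passes from B6 to C8. B6-Cl7 is lost, and the partners of B6 in the product are two chlorines and C3. C3-C8 is a triple bond on the left and a double bond on the right. On the product side, C8 carries Cl7 and the carbon with the methyl groups. Across the double bond, as drawn, B6 stands trans to the carbon with the methyl groups and on the same side as Cl7. Both levels are run on one set of geometries, from B3LYP-D3(BJ)/def2-SVP; electronic energies in the gas phase are used throughout; a reaction energy is the difference between the separate, relaxed molecules of the two sides. This step's reaction energy is -18.1 kcal/mol at M06-2X/def2-TZVP and -19.5 kcal/mol at ωB97M-V/def2-TZVP; the shift is -1.4 kcal/mol. Over 87 counted steps of this class, shifts run from -1.8 kcal/mol to -0.6 kcal/mol in eight cases of ten, with a median of -1.3 kcal/mol; this step, one of those counted, lies inside that span. For a further step of this class, its reaction energy at M06-2X/def2-TZVP less 1.3 kcal/mol stands for the one at ωB97M-V/def2-TZVP; 0.7 kcal/mol is the margin, that span's farthest reach from its median; it is the shift's spread that the margin measures: how near either level comes to the true value is another matter; 0.7 kcal/mol of margin on a median of 1.3 kcal/mol is more than half: what carries to a further step is the direction of the shift more than its size. On this step: -18.1 kcal/mol less 1.3 kcal/mol gives -19.4 kcal/mol; at ωB97M-V/def2-TZVP the calculation gives -19.5 kcal/mol; the difference, 0.1 kcal/mol, is inside the margin; without the median shift the two values lie 1.4 kcal/mol apart.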